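Look at `C=[CH:9][NH:3][NH:1]N` with me. The forecaster thought at once of two hydrogen atoms leaving as a pair. What has to happen? H9 sits on C9 and H1 sits on N1, with N3 between the two heavy atoms. C9-H9 breaks, N1-H1 breaks, and H9-H1 forms. The products as drawn are `[H][H]` and `C=[C-:9]/[NH+:3]=[N:1]/N`, where C9 carries a formal negative charge and N3 a formal positive one. The reacting atoms close a ring of five atoms at the saddle point.

How did the reasoning go on from there? The forecaster reasoned that the charged product would be poorly stabilised, with the negative charge left on a vinylic carbon. It reasoned that the terminal amino group would offer no real help. The step was therefore expected to cost a great deal of energy, and the forecaster concluded that the transition state should lie close to the product side. Both breaking bonds were expected to be stretched there. The forecaster judged both bonds to hydrogen to be strong, and it reasoned, mistakenly, that no neighbouring group would weaken either of them; in fact the lone pairs on the nitrogens next to N1 weaken N1-H1. Eliminations of this kind were expected to demand very large activation energies, and the forecaster thought that the charge separation would push the barrier up further. Of the two breaking bonds, the one to nitrogen was expected to be the shorter at the saddle point, since the forecaster thought that its cleavage would be paid back by the new double bond between the nitrogens.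

Now to the calculation, and you start with geometry. Where do the two bonds begin? The optimised minimum has C9-H9 at 1.09 Å at the reactant end of the path and N1-H1 at 1.02 Å. At the saddle point you find C9-H9 at 1.60 Å at the transition state. The forecast of 1.55 Å for C9-H9 came out 0.05 Å too short, which counts as a hit. What about the bond to nitrogen? The same structure shows N1-H1 at 1.80 Å. On that distance, the forecast of 1.35 Å for N1-H1 came out 0.45 Å too short. The two hydrogens themselves stand with H9-H1 at 0.89 Å, against H9-H1 at 0.77 Å at the product end of the path.

Is this a true saddle point? It carries a single imaginary frequency of 648i cm-1. Which stretches move in that mode? N1-H1 makes up 48% of the stretching of the three forming and breaking bonds in the imaginary mode, and C9-H9 makes up 41% of the stretching of the three forming and breaking bonds in the imaginary mode.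

How high does the molecule have to go? A word on conventions: the level is B3LYP-D3(BJ)/def2-SVP in the gas phase and the energies are given in electronic energy, unless something else is named; a barrier is counted from the minimum at the reactant end of the path. The climb comes out as a 77.3 kcal/mol barrier in electronic energy above the minimum at the reactant end of the path at B3LYP-D3(BJ)/def2-SVP in the gas phase. The blind forecast of 88.0 kcal/mol for the barrier in electronic energy above the minimum at the reactant end of the path at B3LYP-D3(BJ)/def2-SVP in the gas phase came out 10.7 kcal/mol too high. The far end of the path lies at a reaction energy of 66.5 kcal/mol in electronic energy between the minima at the two ends of the path at B3LYP-D3(BJ)/def2-SVP in the gas phase.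

How far have the bonds come at the top? You need to know what is being counted: the charges are IAO charges and the bond orders are of Wiberg's kind, in the IAO basis. Bond by bond, C9-H9 stands at 67% of its change in bond order at the transition state, and N1-H1 stands at 76% of its change in bond order. For the new bond, H9-H1 stands at 66% of its change in bond order. Over the set, on average the three forming and breaking bonds stand at 70% of their change in bond order. As for the place of the saddle point on the path, the blind forecast that the transition state would be late holds: the transition state is late. With the geometries unchanged, a better level, ωB97M-V/def2-TZVP, gives this step a barrier of 86.2 kcal/mol and a reaction energy of +71.5 kcal/mol.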